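The bond that has to break in `O=[C:6]1[CH:1]=[C:8](c2ccccc2)[C@@H:5]1c1ccoc1>>O=[C:6]=[CH:1]/[C:8](c1ccccc1)=[CH:5]\c1ccoc1` is C6-C5, and no new connection between atoms has to be made. The reactant holds a four-membered ring of C6, C1, C8 and C5. C6 carries the carbonyl oxygen, C1 a hydrogen, C8 the phenyl group, and C5 a hydrogen and the furan ring. Opening that ring leaves a chain in which C6 is bonded doubly to the oxygen and to C1. C6-C1 rises to a double bond, C8-C5 rises to a double bond, and C1-C8 drops to a single bond. C5 is a stereocentre in the reactant and a doubly bonded carbon in the open chain. The two drawings are isomers, each free of formal charge. The step drawn here, read from left to right, is an electrocyclic ring opening of a cyclobutenone to a vinylketene.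

What the drawings leave open concerns the path: how high the barrier stands, where the transition state lies, and how far the bond change has come there. Two conventions apply from here on. Unless something else is named, an energy here is an electronic energy at B3LYP-D3(BJ)/def2-SVP in the gas phase, and a barrier is counted from the minimum at the reactant end of the path. For the bonds, by bond order is meant the Wiberg bond order in the IAO basis. The path runs in one stage.

The bond to look at is C6-C5, the one drawn as breaking. At 24% of the stretch of the path in which the bonds change the electronic energy at B3LYP-D3(BJ)/def2-SVP in the gas phase is 17.6 kcal/mol above the minimum at the reactant end of the path, with C6-C5 at 1.85 Å (bond order 0.69). Where along the way does C6-C5 reach the midpoint of its change? C6-C5 reaches half of its change at 47% of the stretch of the path in which the bonds change. How high is the barrier that this opening has to pass? The calculation gives a 25.6 kcal/mol barrier in electronic energy above the minimum at the reactant end of the path at B3LYP-D3(BJ)/def2-SVP in the gas phase, beside a 29.5 kcal/mol barrier in electronic energy above the minimum at the reactant end of the path at ωB97M-V/def2-TZVP//B3LYP-D3(BJ)/def2-SVP in the gas phase. Where does the transition state lie? The transition state lies at 54% of the stretch of the path in which the bonds change. What length and bond order does C6-C5 have at the transition state? At 54% of the stretch of the path in which the bonds change the electronic energy at B3LYP-D3(BJ)/def2-SVP in the gas phase is 25.6 kcal/mol above the minimum at the reactant end of the path, with C6-C5 at 2.13 Å (bond order 0.39). And how far has the bond change come at that saddle point? Judged by how far the bond change has come at the transition state, 59% (under 40% early, over 60% late), the transition state is central; the per cent of the stretch says where it lies on the way, which is another measure.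

Beyond the saddle point, the atoms to look at are again C6 and C5. At 96% of the stretch of the path in which the bonds change the electronic energy at B3LYP-D3(BJ)/def2-SVP in the gas phase is 15.8 kcal/mol above the minimum at the reactant end of the path, with C6-C5 at 2.52 Å (bond order 0.10). At 96% of that stretch the path is not yet at its end: the energy there lies 16.7 kcal/mol above the minimum at the product end of the path. The calculation finds a reaction energy in electronic energy between the minima at the two ends of the path at B3LYP-D3(BJ)/def2-SVP in the gas phase that comes to -0.9 kcal/mol.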